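`COC[S@@:9](=O)[O:8][CH2:7][CH:6]=[C:3](C)C`

A: The ring of five reacting atoms at the saddle point runs S9, O8, C7, C6, C3 and back to S9, in the step `COC[S@@:9](=O)[O:8][CH2:7][CH:6]=[C:3](C)C>>COC[S@@:9](=O)(=[O:8])[C:3](C)(C)[CH:6]=[CH2:7]`.

B: What does the left side of that drawing hold?

A: S9 carries the methoxymethyl group, one doubly bonded oxygen and O8. O8 joins it to the methylene carbon C7. C7 is bonded to C6, and C6 is double-bonded to C3, which bears two methyl groups.

B: And on the right side?

A: S9 is bonded to C3, and it carries two doubly bonded oxygens. C3 bears the two methyl groups and C6, and C7 is now a terminal methylene carbon.

B: So which bonds does the ring carry?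

A: C3-S9 forms and C7-O8 breaks. C6-C7 rises to a double bond, C3-C6 drops to a single bond, and O8-S9 rises to a double bond. The methoxymethyl group on S9 stays untouched.

B: Name the step.

A: The step drawn here, read from left to right, is a [2,3] rearrangement of an allyl sulfinate to an allyl sulfone.

B: Where do the geometries come from?

A: The saddle point and the minima on both sides were optimised at B3LYP-D3(BJ)/def2-SVP. Every other level is a single point on those geometries.

B: Then two questions are open. What barrier does each level give for this saddle point? And how far does each number stand from that of the geometry's own level?

A: Unless something else is named, an energy here is an electronic energy at B3LYP-D3(BJ)/def2-SVP in the gas phase and a barrier is counted from the reactant at its lowest located minimum. For this step the calculation has a barrier that comes to 31.3 kcal/mol in electronic energy above the reactant at its lowest located minimum at B3LYP-D3(BJ)/def2-SVP in the gas phase.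

B: And PBE0-D3(BJ)/def2-SVP, on those structures?

A: That single point gives a barrier that comes to 33.1 kcal/mol in electronic energy above the reactant at its lowest located minimum at PBE0-D3(BJ)/def2-SVP//B3LYP-D3(BJ)/def2-SVP in the gas phase.

B: Same functional name, other basis set: PBE0-D3(BJ)/def2-TZVP?

A: Here the step shows a barrier that comes to 26.9 kcal/mol in electronic energy above the reactant at its lowest located minimum at PBE0-D3(BJ)/def2-TZVP//B3LYP-D3(BJ)/def2-SVP in the gas phase.

B: And the remaining name, ωB97X-D/6-311+G(d,p)?

A: The saddle point then comes out with a barrier that comes to 35.8 kcal/mol in electronic energy above the reactant at its lowest located minimum at ωB97X-D/6-311+G(d,p)//B3LYP-D3(BJ)/def2-SVP in the gas phase.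

B: Now the reaction energies, sulfone against sulfinate. Which sign does each level carry?

A: The geometry's own level gives a 3.1 kcal/mol reaction energy in electronic energy between the reactant and the product, each at its lowest located minimum at B3LYP-D3(BJ)/def2-SVP in the gas phase. The first single point gives a -0.3 kcal/mol reaction energy in electronic energy between the reactant and the product, each at its lowest located minimum at PBE0-D3(BJ)/def2-SVP//B3LYP-D3(BJ)/def2-SVP in the gas phase. The second gives a -11.4 kcal/mol reaction energy in electronic energy between the reactant and the product, each at its lowest located minimum at PBE0-D3(BJ)/def2-TZVP//B3LYP-D3(BJ)/def2-SVP in the gas phase. The third gives a -0.3 kcal/mol reaction energy in electronic energy between the reactant and the product, each at its lowest located minimum at ωB97X-D/6-311+G(d,p)//B3LYP-D3(BJ)/def2-SVP in the gas phase.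

B: Back to the saddle point and the second question, in the same order of levels. What separates the first single point from the geometry's own level?

A: From B3LYP-D3(BJ)/def2-SVP to PBE0-D3(BJ)/def2-SVP//B3LYP-D3(BJ)/def2-SVP the barrier, counted from the reactant at its lowest located minimum, rises by 1.8 kcal/mol; both barriers are in electronic energy in the gas phase.

B: With the other basis set?

A: From B3LYP-D3(BJ)/def2-SVP to PBE0-D3(BJ)/def2-TZVP//B3LYP-D3(BJ)/def2-SVP the barrier, counted from the reactant at its lowest located minimum, falls by 4.4 kcal/mol; both barriers are in electronic energy in the gas phase.

B: And the remaining level?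

A: From B3LYP-D3(BJ)/def2-SVP to ωB97X-D/6-311+G(d,p)//B3LYP-D3(BJ)/def2-SVP the barrier, counted from the reactant at its lowest located minimum, rises by 4.5 kcal/mol; both barriers are in electronic energy in the gas phase. Outside that comparison, ωB97M-V/def2-TZVP, which benchmarks usually find more accurate, gives this step a barrier of 32.1 kcal/mol and a reaction energy of -10.0 kcal/mol on the same geometries.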